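How high is the barrier when a rhodium centre takes a thiophene carbon from its hydrogen? The answer begins with the drawing of the step: `[Rh+2:3]<-1<-2<-3<-4([O:4]C(C(C)(C)C)=[O:5])(<-[c]5(C)[c-]1([c]4([c]3(C)[c]25C)C)C)<-[n:2]1c(-c2scc[cH:6]2)cnc2ccccc12>>[Rh+2:3]<-1<-2<-3<-4<-5(<-[O:4]=C([OH:5])C(C)(C)C)(<-[c]6(C)[c]4(C)[c-]3(C)[c]2([c]61C)C)[c:6]1ccsc1-c1[n:2]5c2ccccc2nc1`. The source of both energies and geometries is a neural network potential, OrbMol v2. In the starting complex Rh3 bears pentamethylcyclopentadienyl and pivalate. A further ligand, a quinoxaline, sits on Rh3 through its ring nitrogen N2, and the ring carbon beside N2 carries a thiophene. In that thiophene, C6 and the sulfur flank the carbon joined to the quinoxaline, and C6 carries H6. The pivalate holds Rh3 through O4 alone, with its other oxygen, O5, free and facing the reacting site. In kind, the step is a metalation of an aromatic carbon by rhodium, with the proton passed to a bound carboxylate. By the drawing, Rh3-C6 and H6-O5 form, and C6-H6 breaks. Rh3 thereby gains a metallacycle closed through N2 and C6, and the pivalate becomes pivalic acid, held on Rh3 through O4 and carrying the former H6 on O5. The tert-butyl group and the benzene ring of the quinoxaline stay outside the changing bonds.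

Several questions remain. Where does C6 lie before the step begins? Though it is not drawn, at the start C6 is in contact with Rh3. What comes before this form of the pivalate, with O4 alone on the metal? Opening the carboxylate chelate comes before this step and is not in the barrier. What balances the charge on the metal? The system is a cation with one charge, treated without a counterion. How far has H6 travelled between C6 and O5 at the summit? C6-H6 is 1.09 Å in the starting form and 1.33 Å at the top of the barrier. H6-O5 passes from 1.32 Å at the top of the barrier to 0.98 Å in the final form. What line does the moving hydrogen take? The angle C6-H6-O5 measures 167° at the top of the barrier. How does the metal take up the carbon? Rh3-C6 is 2.23 Å at the top of the barrier, against 2.63 Å in the starting form and 2.04 Å in the final form. Does N2 keep its place on Rh3 throughout? In the starting form Rh3-N2 is 2.14 Å, at the top of the barrier 2.14 Å, in the final form 2.13 Å. What happens at O4 as the carboxylate turns into an acid? Rh3-O4 is 2.04 Å in the starting form, 2.09 Å at the top of the barrier and 2.17 Å in the final form. The angle N2-Rh3-C6 is 77° at the top of the barrier and 78° in the final form. The angle O4-Rh3-C6 is 100° at the top of the barrier.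

OrbMol v2 approximates ωB97M-V/def2-TZVPD; a small network trained at this level on like steps corrected its electronic energies. Electronic energies include no zero-point energy, and a hydrogen moves in this step. Counting starts at the first minimum, in gas-phase electronic energy. The step crosses an activation barrier of 5.8 kcal/mol. The path began from one initial conformer. The second minimum sits 10.6 kcal/mol below the first. Only this one step of the cycle was calculated.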